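Look at the drawing before anything else. The diene `[CH2:1]=[CH:2][CH:6]=[CH2:5]` meets `C[N:8]=[O:9]`, whose nitrogen N8 carries a methyl group and a double bond to O9. The two ends of the diene are C1 and C5. C1-N8 forms at one end and C5-O9 forms at the other. In the middle of the chain, C2-C6 rises to a double bond, while C1-C2, C6-C5 and N8-O9 each drop to a single bond. The product `C[N:8]1[CH2:1][CH:2]=[CH:6][CH2:5][O:9]1` is a six-membered ring built from N8, O9 and four carbons.

That is the hydrogen member, with two hydrogens on C5. The nitro member, `[CH2:1]=[CH:2]/[CH:6]=[CH:5]/[N+](=O)[O-]`, swaps one of them for a nitro group and ends as `C[N:8]1[CH2:1][CH:2]=[CH:6][C@@H:5]([N+](=O)[O-])[O:9]1`. The change therefore sits directly on an atom that takes up a new bond, and C1 lies three bonds away along the chain.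

The forecaster reasoned that the nitro group would pull the diene's frontier orbitals strongly downward. It expected C1 at the far end of the chain to become markedly electrophilic. The forecaster pictured negative charge building in the diene part and spreading onto the nitro group. It reasoned that this separation of charge should be well stabilized and should make the transition state easier to reach than for the bare diene. The forecaster judged any cost from the group's presence on C5 to be negligible. The forecaster concluded that the nitro member would have the lower barrier, and it guessed a size for the gap.

Barriers are counted from the separated molecules; unless something else is named they are given in electronic energy, in the gas phase, at ωB97M-V/def2-TZVP//B3LYP-D3(BJ)/def2-SVP. On the order of the two barriers, the blind forecast that the nitro member would have the lower barrier holds: the barrier in electronic energy above the separated molecules at ωB97M-V/def2-TZVP//B3LYP-D3(BJ)/def2-SVP in the gas phase for the nitro member, 12.1 kcal/mol, is lower than that for the hydrogen member, 13.8 kcal/mol. The blind forecast of 3.0 kcal/mol for the gap by which the nitro member would lie below the other, both barriers taken in electronic energy above the separated molecules at ωB97M-V/def2-TZVP//B3LYP-D3(BJ)/def2-SVP in the gas phase, came out 1.3 kcal/mol too large, which counts as a hit. From one member to the other, the barrier in electronic energy above the separated molecules at ωB97M-V/def2-TZVP//B3LYP-D3(BJ)/def2-SVP in the gas phase of the nitro member lies 1.7 kcal/mol below that of the hydrogen member.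

Now the transition states, both endo, with the reacting atoms in a ring of six. The nitro group stands on C5. The bond to ask about next is C5-O9, and then C1-N8. By bond order is meant the Wiberg bond order in the IAO basis, at B3LYP-D3(BJ)/def2-SVP. On how far these bonds have come, the two members are about the same in the mean share of their change in bond order that the two forming bonds have made, the share of its change in bond order that C1-N8 has made and the share of its change in bond order that C5-O9 has made, all at the transition state. Within each member the two forming bonds can be set against each other: at the transition state of the hydrogen member, C5-O9 is less advanced than C1-N8, and at the transition state of the nitro member, C5-O9 is less advanced than C1-N8. For how evenly the bonds change, the synchronicity at the transition state of the hydrogen member, 0.49, is larger than that at the transition state of the nitro member, 0.37. As for the place of the saddle point on the path, the transition state is early in both members.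

The step ends in the ring products drawn above, and the reaction energy in electronic energy between the separate, relaxed molecules of the two sides at ωB97M-V/def2-TZVP//B3LYP-D3(BJ)/def2-SVP in the gas phase for the hydrogen member, -35.2 kcal/mol, is higher than that for the nitro member, -37.4 kcal/mol. Last comes the pair's other set of barriers: the barrier in electronic energy above the separated molecules at B3LYP-D3(BJ)/def2-SVP in the gas phase for the hydrogen member, 4.5 kcal/mol, is higher than that for the nitro member, 2.8 kcal/mol.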